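`[CH2:1]=[NH+:9][CH2-:8].CO[C:4](C)=[CH2:3]`

Which bonds have to be made and broken among C1, C3, C4 and C8? Read them off the reaction: `[CH2:1]=[NH+:9][CH2-:8].CO[C:4](C)=[CH2:3]>>CO[C@:4]1(C)[CH2:8][NH:9][CH2:1][CH2:3]1`. As drawn, from left to right, this step is a 1,3-dipolar cycloaddition of an azomethine ylide to an alkene. Take the ylide on the left: you have a chain of three atoms, C1, N9 and C8. C1 is a methylene end, double-bonded to N9, which carries the positive charge and one hydrogen; C8 is a methylene end with the negative charge. The alkene has a methylene end, C3, and a C4 that bears a methoxy group and a methyl group. What has to be made? Two bonds form: C1-C3 and C8-C4. What has to be broken? No bond breaks as drawn; C1-N9 drops to a single bond, and C3-C4 drops to a single bond. At the saddle point the reacting atoms form a ring of five atoms, and this path is the exo one, with the methyl group as reference. The product has a new ring of one nitrogen and four carbons; N9 is neutral and keeps its hydrogen, and C4 bears the methoxy group, the methyl group and two ring bonds. Electronic energies in the gas phase, barriers from the separated molecules; both levels on geometries from B3LYP-D3(BJ)/def2-SVP. From B3LYP-D3(BJ)/def2-SVP to B3LYP-D3(BJ)/def2-TZVP this step's barrier goes from 5.5 kcal/mol to 8.1 kcal/mol: by +2.6 kcal/mol. Computed alike, 170 steps of its class show a median move of +3.6 kcal/mol; the middle eight tenths reach from +2.7 kcal/mol to +4.7 kcal/mol: this step lies under the lower end of that span. On a next step computed alike the B3LYP-D3(BJ)/def2-SVP barrier and the class's median together estimate the barrier that B3LYP-D3(BJ)/def2-TZVP would give, allowance 1.1 kcal/mol: no fewer than eight of ten counted steps lay within the allowance. Left as they are, this step's two barriers are 2.6 kcal/mol apart; after the median is added the sum, 9.1 kcal/mol, stands 1.0 kcal/mol away, within the allowance; the allowance is the longer of the span's two sides from the median, so a step beyond the end nearer the median can still lie within the allowance. This step is one of the 170 steps counted.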